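The rings first: a piperazine sits in the middle, with a benzothiazole joined directly to one ring nitrogen. The other ring nitrogen holds a single carbon that links to a tetrazole, and the tetrazole carries a thiophene through a methylene bridge. Here it is: `c1ccc(Cn2nnnc2[C@@H:3](C)[N:1]2[CH2:6][CH2:4][N:5]([c:9]3[n:2]c4ccccc4s3)[CH2:7][CH2:8]2)s1`

The energies and structures are those of OrbMol v2, which is a neural network potential. The moving part is the central ring itself, C8-C7-N5-C4-C6-N1. No bond forms or breaks: this is a piperazine ring leaving its chair. Two groups sit on that ring, across from each other: C3, which carries a methyl group and the tetrazole, on N1, and C9, the benzothiazole carbon, on N5. In the chair, C3 on N1 is equatorial.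

The drawing leaves some things open. Where does the ring go from the chair? How much puckering does it keep along the way? Does N5 stay flat about its bond to C9 at the saddle? What does the step cost?

The ring starts as a chair and ends as a boat-like form. At the transition state the ring's puckering amplitude comes to 0.62 Å; it is 0.56 Å in the chair and 0.73 Å in the boat-like form. The departure from flat about N5-C9 measures about 0° at the transition state. The potential approximates ωB97M-V/def2-TZVPD.

Now the energies. The zero is the starting form, in gas-phase electronic energy. Leaving the chair costs a 7.5 kcal/mol barrier. The path started from one initial conformer. The step ends 5.2 kcal/mol above its start. That leaves 2.3 kcal/mol for the reverse step. Other ways out of this chair, and the other chair, were not computed.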